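Student: How high is the barrier of this step, if one saddle point can be quoted as several numbers?

Tutor: Take the bonds. In `CC[C@@H]1N(C2CCN(Cc3ccc(cc3)Cl)CC2)CCN(C1)c1[c:5](nc(C(=O)NC)c(n1)N)[Cl:6].[NH:2]1CCCC1>>C1(CCN(CC1)Cc1ccc(Cl)cc1)N1[C@H](CN(c2nc(N)c(n[c:5]2[NH+:2]2CCCC2)C(=O)NC)CC1)CC.[Cl-:6]`, C5-N2 forms and C5-Cl6 breaks. C5 is a carbon of the six-membered ring with two nitrogens, and Cl6 is bonded to it in the substrate. N2 is the ring nitrogen of the pyrrolidine, bonded to one hydrogen. In the product N2 is bonded to C5, keeps its hydrogen and carries a formal positive charge, and Cl6 stands apart as chloride. The change drawn is an attack by a neutral amine on a chlorine-bearing heteroaryl carbon.

Three questions are open. How high is the saddle point in bare electronic energy? What becomes of that number in free energy? What does it become when the count begins somewhere else?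

To fix the terms, energies are gas-phase electronic energy, counted from the separated molecules, save where noted. OrbMol v2 (a neural network potential) produced both energies and geometries.

Take the plain case. This step has a barrier of 26.4 kcal/mol, in electronic energy, above the separated molecules. The path began from a single initial conformer.

Now the kind of energy. The treatment of low modes after Grimme gives each vibration an entropy between that of a harmonic oscillator and that of a free rotor, closer to the rotor the softer the vibration, while zero-point energy and enthalpy stay harmonic. With that treatment applied, on the scale of free energy (298 K and 1 atm, Grimme's treatment of low modes), the barrier counted from the isolated molecules lies 15.5 kcal/mol above its value in electronic energy. The free-energy figure for the step is a barrier of 41.9 kcal/mol, in free energy, above the isolated molecules.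

The substrate and the pyrrolidine are two partners, and the two can be taken apart or as one pair. From which of these is the barrier counted? The calculation offers both. The electronic barrier is 8.1 kcal/mol higher from the partners' complex than from the separated molecules. On that second zero this step has a barrier of 34.5 kcal/mol, in electronic energy, above the complex of both partners. In free energy the same zero gives a barrier of 36.1 kcal/mol, in free energy, above the complex of both partners.

Last, where does the step lead? The step shows a reaction energy of -11.6 kcal/mol, in electronic energy, between the two end minima, the products staying together as an ion pair (the zero here is the complex, not the isolated molecules). The potential imitates ωB97M-V with def2-TZVPD. The energy of the saddle point was lowered by three tenths of a kcal/mol, a correction fitted to DFT on similar steps.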